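What does this four-membered ketone with a methoxy group and an amide nitrogen on its ring turn into, and how high is the barrier?

Start with the reactant as drawn, `CO[C@@H:9]1[C:2](=O)[CH:5]=[C:7]1N(C)C(C)=O`. Four carbons make up the ring. C2 is the carbonyl carbon. One neighbour of C2 is C9, a ring carbon that carries the methoxy group and one hydrogen, and it is the stereocentre of the molecule. The other neighbour of C2 is C5, which carries one hydrogen and a double bond to C7. C7 closes the ring back to C9 and carries the amide nitrogen, which bears a methyl group and an acetyl group. So the carbon with the methoxy group and the carbon with the nitrogen are direct neighbours, and the carbonyl carbon is joined to the methoxy-bearing carbon by a plain single bond.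

Now read the product, `CO/[CH:9]=[C:7](\N(C)C(C)=O)[CH:5]=[C:2]=O`. The ring is gone, and the same four carbons stand in an open chain in the order C9, C7, C5, C2. At one end the chain is a ketene: C2 has a double bond to its oxygen and a double bond to C5. At the other end C9 still carries its methoxy group and its hydrogen, and it is no longer a stereocentre. C7 still carries the nitrogen. One molecule goes in and one comes out, with the same atoms, so the two structures are isomers.

Set the two drawings side by side and the change can be read off. No new bond to a new partner appears, and one ring bond is lost: C2-C9 breaks. The remaining ring bonds are rearranged in the same step. What is left to ask is the height of the climb on the way to the open chain.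

Each number in a solvent rests on single points at the gas-phase geometries, in electronic energy at B3LYP-D3(BJ)/def2-SVP, and is set against the gas phase; the barrier is counted from the minimum at the reactant end of the path; up to 0.5 kcal/mol counts as about the same.

For this ring opening the calculation finds a barrier of 22.9 kcal/mol in the gas phase.

The conductor-like model raises the barrier by 2.2 kcal/mol in acetonitrile and raises it by 1.2 kcal/mol in toluene.

SMD raises the barrier by 2.4 kcal/mol in acetonitrile and raises it by 1.3 kcal/mol in toluene.

Which of the two continuum models is used, the conductor-like one or SMD, moves the barrier by no more than 0.5 kcal/mol for either solvent.

By charge is meant the IAO charge.

The labelled atoms are the four ring carbons of the reactant as drawn, C2, C5, C7 and C9, and the bonds that change at them are C2-C9, which breaks, C2-C5 and C7-C9, which each rise to a double bond, and C5-C7, which drops to a single bond.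

The labelled atoms bear about as much charge, whatever its sign, at the transition state as at the reactant end of the path.

Of every 100 steps computed alike whose labelled atoms bear about as much charge, signs aside, at the transition state, acetonitrile in the conductor-like model lowers the barrier in 51, leaves it about the same in 33 and raises it in 16: this step is one of the 16 with the higher barrier; in SMD acetonitrile raises this step's barrier.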